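`C[C:4](=[N:6]/N)/[C:3](C)=[CH:2]/C`

Four atoms form the ring in which the bonds change: C2, C3, C4 and N6. I start there and write the reaction out. The reaction as drawn is `C[C:4](=[N:6]/N)/[C:3](C)=[CH:2]/C>>C[C:4]1=[C:3](C)[CH:2](C)[N:6]1N`.

I read the left side atom by atom. N6 carries an amino group and is double-bonded to C4. C4 carries a methyl group and is joined by a single bond to C3. C3 carries a methyl group and is double-bonded to C2. C2 carries a methyl group and one hydrogen. That gives an open chain C2, C3, C4, N6 with two double bonds, C3-C2 and C4-N6, and the single bond C4-C3 between them.

Now the right side. N6 is bonded to C2 and to C4, and it still carries its amino group. The drawn product has a four-membered ring with a double bond between C3 and C4.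

I commit to the bookkeeping. C2-N6 forms. C3-C2 drops to a single bond. C4-C3 rises to a double bond. C4-N6 drops to a single bond. The three methyl groups stay on C2, C3 and C4.

I need my conventions in place now. Barriers are counted from the minimum at the reactant end of the path; unless something else is named they are given in electronic energy, in the gas phase, at B3LYP-D3(BJ)/def2-SVP. Bond orders are Wiberg bond orders in the IAO basis and charges are IAO charges.

C2-N6 is the one new bond, so I watch that pair. How far apart are C2 and N6 near the start of the stretch? 2% into the stretch of the path in which the bonds change, the electronic energy at B3LYP-D3(BJ)/def2-SVP in the gas phase stands at 34.5 kcal/mol above the minimum at the reactant end of the path; C2-N6 is 2.66 Å long (bond order 0.10).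

I keep that distance in mind. The path runs in one stage.

Where does the transition state lie? The transition state comes at 56% of the stretch of the path in which the bonds change.

How far has the bond change come there? Judged by how far the bond change has come at the transition state, 51% (under 40% early, over 60% late), the transition state is central; the per cent of the stretch says where it lies on the way, which is another measure.

How high is the transition state? The calculation gives a barrier of 59.9 kcal/mol in electronic energy above the minimum at the reactant end of the path at B3LYP-D3(BJ)/def2-SVP in the gas phase. Beside it stands a barrier of 62.6 kcal/mol in electronic energy above the minimum at the reactant end of the path at ωB97M-V/def2-TZVP//B3LYP-D3(BJ)/def2-SVP in the gas phase.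

When does C2-N6 reach the middle of its change? C2-N6 reaches half of its change at 56% of the stretch of the path in which the bonds change.

I go back to the pair C2 and N6. 56% into the stretch of the path in which the bonds change, the electronic energy at B3LYP-D3(BJ)/def2-SVP in the gas phase stands at 59.9 kcal/mol above the minimum at the reactant end of the path; C2-N6 is 2.23 Å long (bond order 0.50).

At 56% of that stretch the path is not yet at its end: the energy there lies 41.0 kcal/mol above the minimum at the product end of the path. Next comes a reaction energy in electronic energy between the minima at the two ends of the path at B3LYP-D3(BJ)/def2-SVP in the gas phase that comes to 18.9 kcal/mol.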